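We begin at the methyl end of `c1cc(c(-c2noc([c:3]2[N:5]([C:7]([N:2]2[CH2:4]CCC[CH2:1]2)=[O:6])C)C)c(c1)Cl)Cl`, molecule A. From that methyl we cross the isoxazole ring, which carries a dichlorophenyl group, and arrive at C3. The bond C3-N5 takes us to a nitrogen that holds its own methyl, and N5-C7 brings us to a carbonyl carbon bearing O6. From C7 the path enters a piperidine ring at N2, whose neighbours in the ring are C1 and C4.

We walk the same way along `[N:13]1([C@@H:16](CC[CH2:17]1)[C:10]([NH:12]C(c1ccccc1)c1ccccc1)=[O:14])[C:9]([NH:8][NH:11]C([C@H](C)N)=O)=[O:15]`, molecule B, starting from the alanine end. Its carbonyl leads to N11, then N11-N8 joins a pair of nitrogens, and N8-C9 reaches a carbonyl carbon bearing O15. From C9 the path enters a pyrrolidine ring at N13, whose neighbours in the ring are C16 and C17. C16 carries C10, an amide carbonyl with O14, and the amide nitrogen holds H12 and a diphenylmethyl group.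

The step, each time, is a turn around the carbon-nitrogen bond of a urea. At the moving part, both drawings show a carbonyl carbon joined to a ring nitrogen. There they part ways: piperidine faces pyrrolidine, and in molecule B a branch hangs from C16, which puts an amide H12 on the board beside O15. Which of the pair climbs higher?

The structures and energies stem from OrbMol v2, which is a neural network potential. We start with molecule A and put a finger on each ring carbon beside N2. C4 and C1 of molecule A trade places: C4 is on the side of O6 in the form it leaves, C1 in the form it reaches. The drawing makes C4 and C1 of molecule A equivalent: the two ends differ only in how the rest is folded. The torsion angle O6-C7-N2-C1 of molecule A reads 59° at the saddle, against about 130° in the form it leaves and about 15° in the form it reaches. At the saddle point the dihedral angle O6-C7-N2-C4 of molecule A comes to -64°; it is about -10° in the form it leaves and about -120° in the form it reaches. At the saddle point both groups on N2 of molecule A lean toward O6, one on each face of the carbonyl plane. Now we turn to the axis and its ring nitrogen. At the saddle point C7-N2 of molecule A comes to 1.43 Å; it is 1.39 Å in the form it leaves and 1.39 Å in the form it reaches. In the form it leaves the sum of the three bond angles at N2 of molecule A is 346°, at the saddle point about 330°, in the form it reaches 344°. We glance across the carbonyl to the other urea nitrogen. C7-N5 of molecule A goes from 1.39 Å in the form it leaves to 1.37 Å at the saddle and to 1.39 Å in the form it reaches. The twist about N5-C7 (zero when flat) of molecule A goes from about 20° in the form it leaves to about 5° in the transition state and to about 5° in the form it reaches.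

The potential aims to copy ωB97M-V/def2-TZVPD. With the motion drawn, we write the energies beside it.

Gas-phase electronic energy is meant, measured from the starting form. The surface gives a saddle point 6.2 kcal/mol above the start for molecule A. Each barrier comes from one starting conformer only. The end of molecule A lies 2.9 kcal/mol above the start. That leaves a return barrier of molecule A of 3.3 kcal/mol.

We repeat the walk on the pyrrolidine, with C16 and C17 as our markers. In the form it leaves C16 of molecule B stands on the side of O15, and in the form it reaches C17 does. At the saddle point the dihedral angle O15-C9-N13-C17 of molecule B comes to 46°; it is about 180° in the form it leaves and about 5° in the form it reaches. At the transition state the torsion angle O15-C9-N13-C16 of molecule B comes to -72°; it is about -5° in the form it leaves and about -160° in the form it reaches. At the transition state both groups on N13 of molecule B lean toward O15, one on each face of the carbonyl plane. We mark the axis and N13 next. At the transition state C9-N13 of molecule B comes to 1.43 Å; it is 1.35 Å in the form it leaves and 1.36 Å in the form it reaches. In the form it leaves the total of the bond angles around N13 of molecule B is 360°, at the saddle point about 330°, in the form it reaches 359°. We follow the amide arm hanging from C16. H12···O15 of molecule B is 1.9 Å in the form it leaves, 3.1 Å at the saddle and 5.1 Å in the form it reaches. C16-C10 of molecule B turns as well on the way: the torsion angle N13-C16-C10-O14 of molecule B is about -100° in the form it leaves, -77° at the saddle point and about -55° in the form it reaches. On the far side of C9 we check the other urea nitrogen. The departure from flat about N8-C9 of molecule B keeps the value about 10° from start to end.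

Our board now shows a 13.1 kcal/mol barrier for molecule B. Counted from the start, the final form of molecule B is 4.8 kcal/mol higher. We also note 8.3 kcal/mol for the reverse step of molecule B.

The barrier of molecule B is 6.9 kcal/mol higher than that of molecule A. We step back and read the whole of both drawings: molecule A holds the isoxazole and the dichlorophenyl group, and molecule B holds the alanine chain and the diphenylmethyl group.

These molecules differ in more than the groups next to the axis. We close by writing the limits of the search on the board.

A single way over the top was found in each molecule, and more may exist.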